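On the left of `C/[N:6]=[CH:2]/[O:3][C:5](=O)C1CCCC1>>C[N:6]([CH:2]=[O:3])[C:5](=O)C1CCCC1`, N6 bears a methyl group and a double bond to C2. C2 bears one hydrogen and O3, and O3 is bonded to C5. C5 is a carbonyl carbon that also bears the cyclopentyl ring.

Which bonds change? N6-C5 forms and O3-C5 breaks. C2-O3 rises to a double bond, and C2-N6 drops to a single bond. The methyl group stays on N6.

As drawn, from left to right, this step is a Mumm rearrangement.

How hard should this step be? The forecaster reasoned that C5 would have to become roughly tetrahedral and that C2-N6 would lose much of its double-bond character. N6 was thought to be only weakly nucleophilic. C5 should be moderately electrophilic. The forecaster judged that neither the methyl group nor the cyclopentyl ring would lower the climb dramatically.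

And where should the product lie? The forecaster expected it to lie below the reactant. It reasoned that the lone pair of N6 would spread over two carbonyl groups in the product. It argued that a strong carbonyl bond to O3 would replace weaker bonds.

How high is the climb? The level is ωB97M-V/def2-TZVP//B3LYP-D3(BJ)/def2-SVP in the gas phase and the energies are given in electronic energy, unless something else is named; a barrier is counted from the reactant at its lowest located minimum. The calculation arrives at a barrier in electronic energy above the reactant at its lowest located minimum at ωB97M-V/def2-TZVP//B3LYP-D3(BJ)/def2-SVP in the gas phase that comes to 21.1 kcal/mol. The blind forecast of 30.0 kcal/mol for the barrier in electronic energy above the reactant at its lowest located minimum at ωB97M-V/def2-TZVP//B3LYP-D3(BJ)/def2-SVP in the gas phase lies 8.9 kcal/mol over the calculated value.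

What does the kind of energy do to that figure? Zero-point energy comes next, and with it the calculation reaches a barrier in electronic energy with zero-point energy above the reactant at its lowest located minimum at ωB97M-V/def2-TZVP//B3LYP-D3(BJ)/def2-SVP in the gas phase that comes to 20.4 kcal/mol. The enthalpy appears as a barrier in enthalpy above the reactant at its lowest located minimum at ωB97M-V/def2-TZVP//B3LYP-D3(BJ)/def2-SVP in the gas phase that comes to 20.1 kcal/mol. The step then shows a barrier in free energy (harmonic, 1 atm) above the reactant at its lowest located minimum at ωB97M-V/def2-TZVP//B3LYP-D3(BJ)/def2-SVP in the gas phase that comes to 21.5 kcal/mol. The treatment of the low modes brings a barrier in free energy (low modes after Grimme, 1 atm) above the reactant at its lowest located minimum at ωB97M-V/def2-TZVP//B3LYP-D3(BJ)/def2-SVP in the gas phase that comes to 21.0 kcal/mol. For dissolved species, the standard state fixes the reference concentration to which every free energy refers, where a gas has a reference pressure. That choice enters in a barrier in free energy (harmonic, 1 M) above the reactant at its lowest located minimum at ωB97M-V/def2-TZVP//B3LYP-D3(BJ)/def2-SVP in the gas phase that comes to 21.5 kcal/mol. Its counterpart is a barrier in free energy (low modes after Grimme, 1 M) above the reactant at its lowest located minimum at ωB97M-V/def2-TZVP//B3LYP-D3(BJ)/def2-SVP in the gas phase that comes to 21.0 kcal/mol.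

What do other methods give on the same geometries? With the saddle point and the minima on both sides kept as optimised at B3LYP-D3(BJ)/def2-SVP, the barrier in electronic energy above the reactant at its lowest located minimum in the gas phase comes to 19.2 kcal/mol at B3LYP-D3(BJ)/def2-SVP, 19.3 kcal/mol at PBE0-D3(BJ)/def2-SVP, 20.7 kcal/mol at ωB97X-D/6-311+G(d,p) and 21.1 kcal/mol at ωB97M-V/def2-TZVP. Two shifts spell this out. Going from B3LYP-D3(BJ)/def2-SVP to PBE0-D3(BJ)/def2-SVP//B3LYP-D3(BJ)/def2-SVP, in electronic energy in the gas phase, moves the barrier, counted from the reactant at its lowest located minimum, by 0.1 kcal/mol, which counts as about the same. Going from B3LYP-D3(BJ)/def2-SVP to ωB97X-D/6-311+G(d,p)//B3LYP-D3(BJ)/def2-SVP, in electronic energy in the gas phase, raises the barrier, counted from the reactant at its lowest located minimum, by 1.5 kcal/mol.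

Where does the step lead? The path ends with a reaction energy of -18.9 kcal/mol in electronic energy between the minima at the two ends of the path at ωB97M-V/def2-TZVP//B3LYP-D3(BJ)/def2-SVP in the gas phase. The same path carries a reaction energy of -21.4 kcal/mol in electronic energy between the minima at the two ends of the path at B3LYP-D3(BJ)/def2-SVP in the gas phase. The two molecules show a reaction energy of -18.7 kcal/mol in electronic energy between the separate, relaxed molecules of the two sides at ωB97M-V/def2-TZVP//B3LYP-D3(BJ)/def2-SVP in the gas phase. The blind forecast of -16.0 kcal/mol for the reaction energy in electronic energy between the separate, relaxed molecules of the two sides at ωB97M-V/def2-TZVP//B3LYP-D3(BJ)/def2-SVP in the gas phase lies 2.7 kcal/mol over the calculated value.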